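The forecaster saw the drawn structures, the bonds that change, the level and the medium; every number of the calculation stayed hidden from it. The reaction in question is `CC(C)[N:8]=[C:7]=O.C=[CH2:5]>>C=[CH:5][C:7](=O)[NH:8]C(C)C`. Partner A is `C=[CH2:5]`, which bears H5 and C5, and partner B is `CC(C)[N:8]=[C:7]=O`, which bears C7 and N8. Read off the drawing, C5 becomes bonded to C7, H5 leaves C5 for N8, and N8-C7 drops to a single bond. Two bonds form and one breaks. The reacting atoms C5, H5, N8 and C7 make up a ring of four atoms at the transition state.

What could be reasoned from that alone? The forecaster reasoned that H5 had to slide across a tight ring, and that this motion would be costly. It judged the vinylic bond from C5 to H5 to be strong and poorly polarised. It expected that C5 would find no stabilisation as H5 left. It guessed a figure for the barrier from these costs. For the geometry, the forecaster thought that C7 would be strongly electrophilic between its two heteroatoms, so attack by C5 should be the easier motion and should run ahead. It pictured the C7-C5 bond as already advanced, and it pictured C5-H5 as stretched with H5 still short of N8. It guessed a length for each. The forecaster concluded that advanced bond formation and a partly done hydrogen transfer in a downhill step should give a central transition state.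

Now the calculation, one question at a time. Does anything stand between the two ends of the path? The path runs in one stage. How long is the bond that must form? The path ends with a C7-C5 distance of 1.50 Å at the product end of the path, and the step passes through a C7-C5 distance of 1.75 Å at the transition state. The forecast of 1.95 Å for C7-C5 is 0.20 Å longer than the calculated value. And the bond that must break? The path starts from a C5-H5 distance of 1.09 Å at the reactant end of the path and passes through a C5-H5 distance of 1.26 Å at the transition state. The forecast of 1.42 Å for C5-H5 is 0.16 Å longer than the calculated value. The third bond needs checking too. The optimised structure has an N8-H5 distance of 1.50 Å, and the path closes with an N8-H5 distance of 1.01 Å at the product end of the path.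

Distances are one thing; how far has each bond come? Bond orders are Wiberg bond orders in the IAO basis and charges are IAO charges, at B3LYP-D3(BJ)/def2-SVP. The drawn double bond stands at N8-C7 with a bond order of 1.50 at the transition state. For the three others, C7-C5 has made 60% of its change in bond order, C5-H5 has made 48% of its change in bond order, and N8-H5 has made 30% of its change in bond order. Across the set, the three forming and breaking bonds have made 46% of their change in bond order on average, with a synchronicity of 0.82 at the transition state. The blind forecast that the transition state would be central holds: this is a central transition state.

Which atoms carry the motion over the top? The transition state has a single imaginary frequency of 1211i cm-1. In that mode, N8-H5 makes up 50% of the stretching of the three forming and breaking bonds in the imaginary mode, C5-H5 makes up 47% of the stretching of the three forming and breaking bonds in the imaginary mode, and C7-C5 makes up 3% of the stretching of the three forming and breaking bonds in the imaginary mode. Which way does charge move between the partners? Partner A has given up 0.26 e of charge at the transition state, and partner B has taken up 0.26 e of charge at the transition state. The moving hydrogen goes from H5 with a charge of 0.14 e at the reactant end of the path to H5 with a charge of 0.28 e at the transition state. And the frontier orbitals? The gap from the HOMO of partner B to the LUMO of partner A at B3LYP-D3(BJ)/def2-SVP, 7.7 eV, is smaller than the gap from the HOMO of partner A to the LUMO of partner B at B3LYP-D3(BJ)/def2-SVP, 8.2 eV.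

That leaves the price of the step. What follows is electronic energy at M06-2X/def2-TZVP on geometries from B3LYP-D3(BJ)/def2-SVP in the gas phase wherever nothing else is named, with each barrier counted from the complex of the two partners. What does reaching this geometry cost each partner? The electronic distortion energy of partner B at B3LYP-D3(BJ)/def2-SVP in the gas phase, 41.6 kcal/mol, is larger than that of partner A, 20.9 kcal/mol. What do the distorted partners offer in return? The calculation gives an electronic interaction energy of -5.4 kcal/mol between the two distorted partners at the transition state at B3LYP-D3(BJ)/def2-SVP in the gas phase. Where do the two ends of the path lie relative to each other? The step closes with a reaction energy of -14.7 kcal/mol in electronic energy between the minima at the two ends of the path at M06-2X/def2-TZVP//B3LYP-D3(BJ)/def2-SVP in the gas phase. How high is the top? Two figures answer that. One is a 57.0 kcal/mol barrier in electronic energy above the separated molecules at B3LYP-D3(BJ)/def2-SVP in the gas phase. The other is a 65.2 kcal/mol barrier in electronic energy above the complex of the two partners at M06-2X/def2-TZVP//B3LYP-D3(BJ)/def2-SVP in the gas phase. The blind forecast of 50.0 kcal/mol for the barrier in electronic energy above the complex of the two partners at M06-2X/def2-TZVP//B3LYP-D3(BJ)/def2-SVP in the gas phase lies 15.2 kcal/mol under the calculated value.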